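`[Pd:1](<-[P:4](c1ccccc1-c1ccccc1)(C(C)(C)C)C(C)(C)C)([C@H:6]([CH2:3]c1c2nc([nH]c2cc(Cl)c1)Cc1nc2cc(ccc2[nH]1)/C(=N/[H])N)C(OC)=O)[Br:5]`

Next to the metal we find C6, with its methyl ester, and just beyond it C3, which carries H3 and a chlorinated benzimidazole; a methylene links that ring system to a further benzimidazole with an amidine at its far edge: `[Pd:1](<-[P:4](c1ccccc1-c1ccccc1)(C(C)(C)C)C(C)(C)C)([C@H:6]([CH2:3]c1c2nc([nH]c2cc(Cl)c1)Cc1nc2cc(ccc2[nH]1)/C(=N/[H])N)C(OC)=O)[Br:5]>>[PdH:1]<-1([Br:5])(<-[P:4](C(C)(C)C)(c2c(cccc2)-c2ccccc2)C(C)(C)C)<-[CH:3](=[CH:6]1C(OC)=O)c1c2nc(Cc3[nH]c4c(cc(/C(=N/[H])N)cc4)n3)[nH]c2cc(Cl)c1`. As drawn, the step is a beta-hydride elimination at palladium. At the start Pd1 holds a biphenylyl di-tert-butylphosphine and bromide. The origin of both energies and geometries is OrbMol v2, a neural network potential. In the drawing Pd1-H3 forms while C3-H3 breaks; C3 joins Pd1 as part of the bound alkene.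

Now we ask what the drawing leaves open. Is H3 already in touch with the metal before the step begins? Though it is not drawn, at the start H3 and C3 are already held by Pd1, an agostic contact. Which groups face each other across Pd1? At the start C6 stands across Pd1 from P4, at the end the former H3 from Br5, and no rearranged form was examined. How do the ester and the benzimidazole arm lie on the new alkene? The bound alkene ends with its two groups on one side of the double bond.

With those answers on the board, we follow H3 along its path from carbon to metal. C3-H3 is 1.21 Å in the reactant form and 1.65 Å at the saddle, and at the transition state Pd1-H3 is 1.54 Å, in the product form 1.52 Å. Then we turn to the carbon pair that becomes the alkene. C6-C3 moves from 1.48 Å in the reactant form to 1.41 Å at the saddle point and to 1.37 Å in the product form, and Pd1-C6 runs from 2.03 Å through 2.15 Å at the transition state to 2.31 Å. Pd1-C3 passes from 2.29 Å in the reactant form to 2.26 Å at the transition state. The rest of the metal's shell comes next. Pd1-P4 runs from 2.41 Å through 2.34 Å in the transition state to 2.28 Å, and Pd1-Br5 measures 2.52 Å in the transition structure, against 2.47 Å in the reactant form and 2.56 Å in the product form. Last, we check where H3 arrives relative to the phosphorus. At the saddle point the angle P4-Pd1-H3 is 81°, in the product form 69°.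

Now for the energies, and first where they come from. OrbMol v2 approximates ωB97M-V/def2-TZVPD, and a small network taught at this level on similar steps corrected the electronic energies. Electronic energies hold no zero-point energy, while a hydrogen moves in this step. Gas-phase electronic energy is meant, measured from the starting minimum. From the start we climb a 2.3 kcal/mol barrier. A single starting conformer stands behind the barrier. The end minus the start comes to -0.9 kcal/mol, and the two count as level. One barrier of the step, forward or back, is near the error of the method.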